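`CC(C)(C)[C:5]1=[CH:9][CH2:4][O:2][S@@:1](=O)[CH2:7]1`

Look at the reactant as drawn: a tert-butyl group sits on C5, C7 next to it is a methylene group bonded to S1, C4 is a methylene group bonded to O2, and S1 carries a doubly bonded oxygen outside the ring. Here is the whole step: `CC(C)(C)[C:5]1=[CH:9][CH2:4][O:2][S@@:1](=O)[CH2:7]1>>CC(C)(C)[C:5]([CH:9]=[CH2:4])=[CH2:7].O=[S:1]=[O:2]`. The step drawn here, read from left to right, is a retro-hetero-Diels-Alder loss of sulfur dioxide from a sultine to a diene. What stands on the left? One molecule, a ring of six atoms with one carbon-carbon double bond, between C5 and C9. What stands on the right? Two molecules. One is the diene, an open chain of four carbons in the order C7, C5, C9, C4, with a double bond at each end. The other is sulfur dioxide, which holds S1, O2 and the oxygen that was already doubly bonded. Which bonds are gone? C7-S1 breaks and C4-O2 breaks. Which bonds are new? No two atoms are joined on the right that were apart on the left. What is new lies in the drawn bond orders: C7-C5 rises to a double bond, C9-C4 rises to a double bond, and O2-S1 rises to a double bond, while C5-C9 drops to a single bond. And the sulfur? You see S1 drawn as a stereocentre on the left, and sulfur dioxide has none. In this class one molecule becomes two; each reaction energy is the difference between the separate, relaxed molecules of the two sides: what the product side has, less what the reactant side has; everything here is at B3LYP-D3(BJ)/def2-SVP in the gas phase, the geometries and harmonic frequencies too; 298.15 K, every species an ideal gas at 1 atm. This step's reaction energy is 19.4 kcal/mol in electronic energy and 2.9 kcal/mol in free energy: a correction of -16.5 kcal/mol. By itself the entropy term is -13.8 kcal/mol: each of the two products has translation and rotation of its own, where the one reactant had a single share; zero-point energy and thermal enthalpy make up the other -2.7 kcal/mol of the correction. For the 8,144 computed steps of whatever class in which one molecule becomes two, the largest with 24 non-hydrogen atoms, the corrections have their median at -15.1 kcal/mol; -17.1 kcal/mol to -13.3 kcal/mol holds four in five; for a similar step of a class not counted here: take 15.1 kcal/mol off its electronic reaction energy; margin 2.0 kcal/mol. That margin comes from the steps counted, most of which lose a small molecule, and does not hold for every class: many steps that split a molecule take off about 18 kcal/mol. In this class by itself 326 steps are counted: a median correction of -16.3 kcal/mol, with four in five from -17.0 kcal/mol to -15.7 kcal/mol; this step lies inside that range. On a further step of the class the estimate of the reaction energy in free energy is its electronic reaction energy less 16.3 kcal/mol, give or take 0.7 kcal/mol, as far as that range reaches from the median; a margin here is on the correction alone, not on the reaction energy's own accuracy. This step by the coarser rule: 4.3 kcal/mol, against 2.9 kcal/mol from the calculation, a gap of 1.4 kcal/mol, inside that rule's margin of 2.0 kcal/mol. With the class's median instead, 19.4 kcal/mol less 16.3 kcal/mol makes 3.1 kcal/mol, 0.2 kcal/mol away from the computed 2.9 kcal/mol, inside the class's margin of 0.7 kcal/mol; here the class's rule comes nearer. Oxidised sulfur needs a larger basis than def2-SVP. This step's electronic reaction energy is better taken from ωB97M-V/def2-TZVP, which on the same geometries gives +12.4 kcal/mol. In free energy that makes -4.1 kcal/mol, which is downhill, not uphill.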